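I start with what hangs on each molecule. The diene `CO[C:5]1=[CH:9][CH:4]=[CH:3]C1` is a ring of five atoms with a methoxy group on C5, one end of its diene. The other end, C3, bears no group, and the ring methylene joins it back to C5. The other molecule, `[CH2:6]=[C:7](C#N)C#N`, has its double bond between C6 and C7. C7 bears both cyano groups. C6 is a bare methylene end.

Two diene ends can meet two alkene ends in two ways, and that is the fork. On the meta path C5-C6 and C3-C7 form: `CO[C:5]1=[CH:9][CH:4]=[CH:3]C1.N#C[C:7](C#N)=[CH2:6]>>CO[C@@:5]12C[C@@H:3]([CH:4]=[CH:9]1)[C:7](C#N)(C#N)[CH2:6]2`. On the ortho path C5-C7 and C3-C6 form: `CO[C:5]1=[CH:9][CH:4]=[CH:3]C1.N#C[C:7](C#N)=[CH2:6]>>CO[C@@:5]12C[C@@H:3]([CH:4]=[CH:9]1)[CH2:6][C:7]2(C#N)C#N`. I read the products next. In the meta product C7 is bonded to C3, and C6 sits on the methoxy carbon. In the ortho product C7 is bonded to C5, so the two substituted carbons become neighbours. The rest of the change is shared. In both paths C9-C4 rises to a double bond, while C5-C9, C4-C3 and C6-C7 each drop to a single bond. In both, the reacting atoms form a ring of six atoms at the transition state. I fix that and move on to what the structures alone might say.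

The forecaster reasoned that the methoxy group would push electron density toward the remote end, C3. It reasoned that attack at C6 would put the developing negative charge on C7, where both cyano groups could hold it. The favourable contact should then be C3 with C6. Closing C5 to C7 would then join the cationic end to the anionic end. The forecaster thought that the meta path would pair the wrong atoms and leave the charges poorly stabilized. The forecaster expected that the ortho path would have the clearly lower barrier, and it guessed a size for the gap.

I need energies now: unless something else is named, an energy here is an electronic energy at ωB97M-V/def2-TZVP on geometries from B3LYP-D3(BJ)/def2-SVP in the gas phase, and a barrier is counted from the separated molecules. On the order of the two paths, the blind forecast that the ortho path would have the lower barrier holds: the barrier in electronic energy above the separated molecules at ωB97M-V/def2-TZVP//B3LYP-D3(BJ)/def2-SVP in the gas phase on the ortho path, 1.4 kcal/mol, is lower than that on the meta path, 8.8 kcal/mol. The blind forecast of 4.0 kcal/mol for the gap by which the ortho path would lie below the other, both barriers taken in electronic energy above the separated molecules at ωB97M-V/def2-TZVP//B3LYP-D3(BJ)/def2-SVP in the gas phase, came out 3.4 kcal/mol too small. The ortho path is favoured over the meta path, of the paths computed, and the barrier in electronic energy above the separated molecules at ωB97M-V/def2-TZVP//B3LYP-D3(BJ)/def2-SVP in the gas phase of the meta path lies 7.4 kcal/mol above that of the ortho path.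

I turn to the products. The reaction energy in electronic energy between the separate, relaxed molecules of the two sides at ωB97M-V/def2-TZVP//B3LYP-D3(BJ)/def2-SVP in the gas phase on the ortho path, -28.6 kcal/mol, and that on the meta path, -28.8 kcal/mol, are about the same.

Now I go inside the transition states, and I fix my terms before I read any bond: the bond orders are of Wiberg's kind, in the IAO basis and the charges are IAO charges, at B3LYP-D3(BJ)/def2-SVP. The transition state is early in both paths. I take the meta transition state on its own. On average the two forming bonds stand at 38% of their change in bond order at the meta transition state, with a synchronicity of 0.66 at the meta transition state. At the meta transition state, C3-C7 is less advanced than C5-C6. Then I take the ortho transition state. On average the two forming bonds stand at 28% of their change in bond order at the ortho transition state, with a synchronicity of 0.34 at the ortho transition state. At the ortho transition state, C3-C6 is further along than C5-C7.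

Next I set the charges side by side, and I begin with the two diene ends. The charge on C5 at the ortho transition state, 0.27 e, is more positive than that at the meta transition state, 0.23 e. The charge on C3 at the meta transition state, -0.09 e, is more positive than that at the ortho transition state, -0.13 e. I move to the two carbons of the other molecule. The meta transition state has C6 with a charge of -0.25 e at the meta transition state and C7 with a charge of -0.12 e. The ortho transition state has C6 with a charge of -0.21 e at the ortho transition state and C7 with a charge of -0.17 e.

I check the pair of barriers once more: the barrier in electronic energy above the separated molecules at B3LYP-D3(BJ)/def2-SVP in the gas phase on the meta path, 3.7 kcal/mol, is higher than that on the ortho path, -5.0 kcal/mol.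

Does the mean share of bond-order change at the transition state go along with the barrier in this pair?

In this pair the lower barrier in electronic energy above the separated molecules at ωB97M-V/def2-TZVP//B3LYP-D3(BJ)/def2-SVP in the gas phase goes with the smaller mean share of their change in bond order that the two forming bonds have made at the transition state.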